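`C[c:1]1[n:3][n:9][cH:5][n:8][n:6]1.COC(=O)O[CH:11]=[CH2:7]`

A methyl group sits on C1 and a lone hydrogen on C5 of the tetrazine ring in `C[c:1]1[n:3][n:9][cH:5][n:8][n:6]1`, while the alkene `COC(=O)O[CH:11]=[CH2:7]` carries a methyl carbonate group through oxygen on C11 and ends in a methylene carbon, C7; the product drawn is `COC(=O)O[C@H:11]1[C@H:5]2[N:9]=[N:3][C@:1](C)([N:6]=[N:8]2)[CH2:7]1`.

The step drawn here, read from left to right, is a Diels-Alder reaction of an azine with an alkene.

The tetrazine ring runs C1, N3, N9, C5, N8, N6, and two nitrogens separate its two carbons on either way round. On the product side there are two new bonds. C1-C7 forms between the methyl-bearing ring carbon and the methylene end of the alkene, and C5-C11 forms between the ring carbon with the hydrogen and the carbonate-bearing alkene carbon. Gone from the left side is the double bond of the alkene: C7-C11 drops to a single bond. In the old ring, C1-N3, C1-N6, C5-N8 and C5-N9 each drop to a single bond, while N3-N9 and N6-N8 each rise to a double bond. C1 and C5 are now bridgehead carbons joined by three two-atom bridges, two of nitrogen and one of carbon, and the carbonate group stands on the carbon bridge at C11. The product is drawn with C1, C5 and C11 as stereocentres.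

A reaction energy is the difference between the separate, relaxed molecules of the two sides; the comparison is of electronic energies in the gas phase; the two levels differ in how the energy is computed, not in the structures: the geometries are those of B3LYP-D3(BJ)/def2-SVP. This step's reaction energy is -22.1 kcal/mol at M06-2X/def2-TZVP and -24.9 kcal/mol at ωB97M-V/def2-TZVP: a shift of -2.8 kcal/mol. Among the 586 steps counted for this class, the shift has its median at -3.1 kcal/mol; -3.7 kcal/mol to -2.6 kcal/mol holds eight of ten; this step is among those counted and lies inside that span. Given a further step of the class, take 3.1 kcal/mol off the value at M06-2X/def2-TZVP, and the result estimates that step's reaction energy at ωB97M-V/def2-TZVP, allowing 0.6 kcal/mol (how far that span reaches from its median); such a margin covers the move from one level to the other and says nothing of the error left at the second. On this step: -22.1 kcal/mol less 3.1 kcal/mol gives -25.2 kcal/mol; the value computed at ωB97M-V/def2-TZVP is -24.9 kcal/mol, a gap of 0.3 kcal/mol, inside the margin.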